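Isopropyl member: `CC(C)/[C:4](C)=[S+:2]/[O-:5].COC(=O)[CH:9]=[CH2:8]>>COC(=O)[C@H:9]1[O:5][S:2][C@@:4](C)(C(C)C)[CH2:8]1`

Methoxymethyl member: `COC/[C:4](C)=[S+:2]/[O-:5].COC(=O)[CH:9]=[CH2:8]>>COC[C@@:4]1(C)[S:2][O:5][C@@H:9](C(=O)OC)[CH2:8]1`

As drawn, from left to right, either reaction is a 1,3-dipolar cycloaddition of a sulfine (a thiocarbonyl oxide) to an alkene.

The one change is the group on C4: isopropyl in the isopropyl member, methoxymethyl in the methoxymethyl member. Everything else in the two drawings is shared. Each sulfine has C4 double-bonded to S2, with a positive charge on S2 and a negative charge on O5, the oxygen attached to S2. C4 also carries a methyl group. The partner in both reactions is the same alkene: C8 is its methylene end, and C9 carries a hydrogen and the methoxycarbonyl group. Two bonds form, C4-C8 and O5-C9, and none is drawn as breaking. C4-S2 drops to a single bond, and C8-C9 drops to a single bond. The changed group sits directly on C4, an atom that gains a bond, and stays outside the new ring. Each product is a neutral, saturated five-membered ring that runs C4, S2, O5, C9, C8 and back to C4. In it, C4 holds four groups: S2, C8, the methyl group and the changed group. C9 keeps the methoxycarbonyl group, and C8 is a ring methylene.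

Every barrier below is an electronic energy in the gas phase; for either member a barrier is the height above the separated molecules; the geometries come from B3LYP-D3(BJ)/def2-SVP for both levels; no lower barrier is named where the two lie within 1.0 kcal/mol. At B3LYP/def2-SVP the calculation gives 18.7 kcal/mol for the isopropyl member and 17.1 kcal/mol for the methoxymethyl member: the two lie 1.6 kcal/mol apart, and the methoxymethyl member has the lower barrier. At B3LYP-D3(BJ)/def2-SVP the barrier is 7.9 kcal/mol for the isopropyl member and 6.3 kcal/mol for the methoxymethyl member; the gap is 1.6 kcal/mol, and the lower barrier is the methoxymethyl member's. Between B3LYP/def2-SVP and B3LYP-D3(BJ)/def2-SVP the two barriers move by -10.8 kcal/mol (the isopropyl member) and -10.8 kcal/mol (the methoxymethyl member): taken as the methoxymethyl member's barrier less the isopropyl member's, the gap is -1.6 kcal/mol before the change and after, the same to the tenth. Among 436 counted pairs that 356 reactions of the class form, a gap moves by 0.6 kcal/mol in the median where a barrier moves by 10.2 kcal/mol (sizes alone), and by 1.1 kcal/mol or less in eight pairs of ten; where the gap is called at B3LYP/def2-SVP, in 280 pairs, the order holds at B3LYP-D3(BJ)/def2-SVP in 250, turns in none and is too close to call in 30; the count takes in this pair too. As for a further pair of this class, take the gap at B3LYP/def2-SVP as the estimate of the gap at B3LYP-D3(BJ)/def2-SVP, usually to within 1.1 kcal/mol; against a gap's 0.6 kcal/mol, a barrier's own median move is 10.2 kcal/mol: twice as much or more; the 1.1 kcal/mol comes from the spread of the gaps' moves and says nothing of the error of either level. This pair's own move of the gap, 0.0 kcal/mol, lies within the 1.1 kcal/mol that covers eight cases of ten; the methoxymethyl member has the lower barrier at B3LYP/def2-SVP and at B3LYP-D3(BJ)/def2-SVP alike: the order holds.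

How often such an estimate holds was counted on some computed cases of the class; for further cases it may hold less often.

A basis as small as def2-SVP describes oxidised sulfur poorly. Outside that comparison, on the same geometries, the more reliable ωB97M-V/def2-TZVP gives barriers of 19.4 kcal/mol for the isopropyl member and 18.8 kcal/mol for the methoxymethyl member. By those values the two barriers are too close to rank.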